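Bonds to make and break in `CC[N+:4](=[CH2:7])[C-:1](C#N)[C:9](C(C)(C)C)=[O:3]>>CC[N:4]1[CH2:7][O:3][C:9](C(C)(C)C)=[C:1]1C#N`: C7-O3 is the one bond that forms, and nothing drawn breaks outright. The rest is a reshuffling of bond order: N4-C7 drops to a single bond, C9-O3 drops to a single bond, and C1-C9 rises to a double bond. As drawn, from left to right, this step is a ring closure of an acyl azomethine ylide to a 4-oxazoline.

Now, what sits around the reacting atoms? N4 carries an ethyl group and a formal plus charge. C1 carries the cyano group and a formal minus charge. C9 carries the tert-butyl group and O3, and C7 is a bare methylene end on N4. The product has a five-membered ring and no formal charges. Going round that ring: N4, C7, O3, C9, C1.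

Open questions for myself: how long is the new bond at the transition state, how far has its order moved, where do the other three bonds stand by then, and what happens to the charge on the two atoms that join? Then: how high is the barrier, and where does the step end?

At the saddle point the optimised structure has C7-O3 measuring 2.00 Å at the transition state, against C7-O3 measuring 1.46 Å at the product end of the path.

A convention to keep straight from here on: the bond orders are of Wiberg's kind, in the IAO basis and the charges are IAO charges, at B3LYP-D3(BJ)/def2-SVP.

How far has the new bond moved in order? C7-O3 stands at 36% of its change in bond order at the transition state, with a C7-O3 bond order of 0.38. The other three bonds stand at an N4-C7 bond order of 1.44, a C9-O3 bond order of 1.45 and a C1-C9 bond order of 1.35.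

Next, the two atoms that join. The methylene end shows a charge of -0.19 e on C7 at the reactant end of the path and a charge of -0.02 e on C7 at the transition state. The oxygen end carries a charge of -0.47 e on O3 at the reactant end of the path and a charge of -0.43 e on O3 at the transition state.

Where does this saddle point lie between the two ends? This is an early transition state. Does anything stop on the way from one end to the other? Along the path the bonds change in one stage.

Energies now: here the level is ωB97M-V/def2-TZVP//B3LYP-D3(BJ)/def2-SVP in the gas phase, energies are told in electronic energy and a barrier is measured from the minimum at the reactant end of the path, save where something else is named. The climb comes out as a 5.8 kcal/mol barrier in electronic energy above the minimum at the reactant end of the path at ωB97M-V/def2-TZVP//B3LYP-D3(BJ)/def2-SVP in the gas phase. The step ends with a reaction energy of -10.0 kcal/mol in electronic energy between the minima at the two ends of the path at ωB97M-V/def2-TZVP//B3LYP-D3(BJ)/def2-SVP in the gas phase.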